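What could a forecaster see, and what stayed hidden from it? It had the step as drawn, `CC/[CH:7]=[N+:3](\C)[CH2-:9].C/[CH:8]=[CH:4]/OC(F)(F)F>>CC[C@@H:7]1[N:3](C)[CH2:9][C@H:8](C)[C@H:4]1OC(F)(F)F`. It had the bonds that change, the level and the medium as well, and it had no number of the calculation.

As drawn, from left to right, this step is a 1,3-dipolar cycloaddition of an azomethine ylide to an alkene.

Partner A is `[CH2-:9]/[N+:3](C)=[CH:7]/CC`, which bears N3, C7 and C9, and partner B is `C/[CH:8]=[CH:4]/OC(F)(F)F`, which bears C4 and C8.

The drawing settles some things by itself. C7-C4 and C9-C8 are new bonds, and the product is a five-membered ring that contains N3. C7 bears the ethyl group and C4 the trifluoromethoxy group, while C9 is a methylene end and C8 bears the methyl group. What does the drawing leave open? It gives no length for the new bonds at the saddle point, no measure of how far they have come there, and no height for the climb.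

The forecaster reasoned that the end carbons of partner A would act as a strong electron donor. It thought C9 would be the more exposed and more carbanion-like end. It mistook C8, remote from the oxygen, for the more electrophilic end of partner B, though π donation from the oxygen makes C8 the nucleophilic end. The forecaster concluded that C9-C8 should be the shorter bond at the saddle point. It expected C7-C4 to stay long because that bond would join two substituted carbons. The forecaster expected both distances to remain beyond bonding range, and it inferred an early transition state. It reasoned that a pairing of two donors and the cost of organising the partners would both enter the barrier.

Each of these needs testing. Does the path have a true saddle point? The optimised structure has a single imaginary frequency of 228i cm-1.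

Take the methylene end of the dipole, where the geometry has C9-C8 at 2.48 Å at the transition state. The forecast of 2.18 Å for C9-C8 is 0.30 Å shorter than the calculated value.

What of the substituted end? The structure there shows C7-C4 at 2.54 Å. The forecast of 2.40 Å for C7-C4 is 0.14 Å shorter than the calculated value and counts as a hit.

A distance is one measure, and the electrons give another. By bond order is meant the Wiberg bond order in the IAO basis, by charge the IAO charge, at B3LYP-D3(BJ)/def2-SVP. The saddle point carries a C9-C8 bond order of 0.23 at the transition state and a C7-C4 bond order of 0.20. C9-C8 has covered 20% of the way to its product bond order, and C7-C4 has covered 17% of the way to its product bond order. The two forming bonds have made 19% of their change in bond order on average.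

As for where the structure stands on the path, the blind forecast that the transition state would be early holds: the saddle point is early.

Does charge pass between the partners at this point? Partner A has given up 0.15 e of charge at the transition state, and partner B has taken up 0.15 e of charge at the transition state. Which orbital pair has the narrower gap? The gap from the HOMO of partner B to the LUMO of partner A at B3LYP-D3(BJ)/def2-SVP, 7.1 eV, is larger than the gap from the HOMO of partner A to the LUMO of partner B at B3LYP-D3(BJ)/def2-SVP, 4.0 eV.

The energies remain, and their terms must be fixed before any of them can be trusted. Here the level is ωB97M-V/def2-TZVP//B3LYP-D3(BJ)/def2-SVP in the gas phase, energies are told in free energy (harmonic, 1 M) and a barrier is measured from the complex of the two partners, save where something else is named. The transition state computed for this step is the endo one; the exo one lies lower in energy. Endo and exo go by the alkene's methyl group here, and not by its ether group. What does reshaping each partner cost? The bill for the first is 4.0 kcal/mol of electronic energy to distort partner A into its transition-state shape at B3LYP-D3(BJ)/def2-SVP in the gas phase. For the second it is 5.0 kcal/mol of electronic energy to distort partner B into its transition-state shape at B3LYP-D3(BJ)/def2-SVP in the gas phase. Next comes an electronic interaction energy of -15.8 kcal/mol between the two distorted partners at the transition state at B3LYP-D3(BJ)/def2-SVP in the gas phase.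

How far does the whole step run? The calculation arrives at a reaction energy that comes to -60.6 kcal/mol between the minima at the two ends of the path, in free energy (harmonic, 1 M) at ωB97M-V/def2-TZVP//B3LYP-D3(BJ)/def2-SVP in the gas phase.

And how high is the climb itself? One set of structures, the saddle point and the minima on both sides as optimised at B3LYP-D3(BJ)/def2-SVP, gives a barrier in free energy (harmonic, 1 M) above the complex of the two partners in the gas phase of 4.1 kcal/mol at B3LYP-D3(BJ)/def2-SVP, 5.5 kcal/mol at B3LYP/6-31G(d), 4.4 kcal/mol at M06-2X/6-311+G(d,p), 4.9 kcal/mol at ωB97X-D/def2-SVP and 5.2 kcal/mol at ωB97M-V/def2-TZVP. The blind forecast of 15.0 kcal/mol for the barrier in free energy (harmonic, 1 M) above the complex of the two partners at ωB97M-V/def2-TZVP//B3LYP-D3(BJ)/def2-SVP in the gas phase lies 9.8 kcal/mol over the calculated value.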